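Here is the step as drawn, `CCOC(=O)C[C:8]#[CH:7].C[BH:3]C>>CCOC(=O)C[C:8](=[CH2:7])[B:3](C)C`, and you begin with the groups next to its reacting atoms. As drawn, from left to right, this step is a hydroboration of an alkyne by a free monomeric borane, boron and hydrogen adding to one side over four centres. What is the molecule `[CH:7]#[C:8]CC(=O)OCC`? It is an ethyl ester whose acid chain ends in a carbon-carbon triple bond between C8 and C7. C7 is the terminal carbon and carries one hydrogen of its own. C8 is the inner alkyne carbon, and a methylene group links it to the ester carbonyl. And the partner `C[BH:3]C`? It is dimethylborane, with two methyl groups and the hydrogen H3 on B3, three bonds at boron as drawn. Neither molecule carries a formal charge. What stands on the product side? One molecule, `[CH2:7]=[C:8](CC(=O)OCC)[B:3](C)C`, an ethyl ester again, now with a carbon-carbon double bond in its chain and a dimethylboryl group on that double bond. Which bonds are new there? C8-B3 forms, joining boron to the inner alkyne carbon, and C7-H3 forms, joining the former boron hydrogen to the terminal carbon. Which bond is gone? B3-H3 breaks. C8-C7 is drawn triple on the reactant side and double on the product side. On the product side C7 is a methylene end, with the former H3 as one of its two hydrogens.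

Throughout this class two molecules become one; energies, geometries and harmonic frequencies alike come from B3LYP-D3(BJ)/def2-SVP, gas phase; both reaction energies are taken between the separate, relaxed molecules of the two sides, the reactant side's energy being taken off the product side's. A correction of +4.6 kcal/mol leads from this step's reaction energy of -57.4 kcal/mol in electronic energy to -52.8 kcal/mol with zero-point energy. Every vibration keeps some energy even at absolute zero, its zero-point energy; where two molecules join, part of their translation and rotation turns into new vibrations, which add to the product side's zero-point energy. Leaving the class aside and counting all 22,029 computed steps in which two molecules become one, none larger than 28 non-hydrogen atoms, +4.5 kcal/mol is the median correction, and from +3.4 kcal/mol to +5.6 kcal/mol lie four in five; for a step whose class is not counted, that gives: electronic reaction energy plus 4.5 kcal/mol, margin 1.1 kcal/mol. That count is mostly of cycloadditions, though, and a whole class of any kind can lie outside its margin. Counting this class alone, 104 steps give a median correction of +4.4 kcal/mol, four in five between +3.8 kcal/mol and +4.6 kcal/mol; this step's own correction lies at the upper end of that range. On a further step of the class the estimate of the reaction energy with zero-point energy is its electronic reaction energy plus 4.4 kcal/mol, give or take 0.6 kcal/mol, that range's farthest reach from its median; the two margins come from how far the corrections scatter; the error of the level itself is in neither. On this step the coarser rule gives -52.9 kcal/mol against -52.8 kcal/mol computed: 0.1 kcal/mol apart, inside the coarser rule's margin of 1.1 kcal/mol. The class's rule on this step: -57.4 kcal/mol plus 4.4 kcal/mol gives -53.0 kcal/mol, 0.2 kcal/mol from the computed -52.8 kcal/mol, inside the class's margin of 0.6 kcal/mol; on this step the rule by the count of molecules is the closer of the two.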